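A forecaster looking at `[C@H]1(C)CC[C@@H](C(O)(C)C)C[C@H]2[C@H:7](C)[C@@H](O)C=C21.c1c2C(=O)[N:6]([O:1])C(=O)c2ccc1>>CC([C@H]1C[C@@H]2C(=C[C@@H]([C:7]2C)O)[C@H](CC1)C)(C)O.c1ccc2c(c1)C([N:6]([OH:1])C2=O)=O` would think first of the radical oxygen O1 taking H7 from C7. The reaction is a hydrogen atom transfer to the phthalimide N-oxyl radical. The forecaster was given the structures, the changing bonds, the method and the questions, and no number. The substrate joins a seven-membered ring and a five-membered ring at a shared bond. The ring carbon C7 carries H7, a methyl group, a hydroxyl-bearing carbon and a ring-fusion carbon. The phthalimide oxyl has a five-membered imide ring. Its O1 is bonded to N6, which carries two carbonyl groups. As drawn, H7-O1 forms and C7-H7 breaks, and C7 keeps its three carbon neighbours in the product.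

The forecaster judged C7 to be a tertiary carbon without allylic character. The forming radical should gain only the usual stabilisation from alkyl substitution. The neighbouring hydroxyl oxygen was thought to deactivate H7 slightly toward an electrophilic oxygen radical. The forecaster reasoned that the H7-O1 bond would be rather weak for such a bond and weaker than an unactivated tertiary carbon-hydrogen bond. The transfer should therefore be endothermic, and the forecaster expected a late transition state with H7 somewhat nearer O1 than C7. C7-H7 should be the longer of the two partial bonds there. Polar effects should help a little, and the neighbouring methyl group should limit the approach. The forecaster assumed a small loss of soft modes, and it reasoned that the stabilisation binding the two partners would be paid back in part.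

Numbers mean gas-phase free energy (low modes after Grimme, at 298 K and 1 atm), counted from the two partners' complex. The origin of the structures and energies is OrbMol v2, a neural network potential. The potential imitates ωB97M-V with def2-TZVPD. A small network taught on like steps at the potential's target DFT level adjusted the electronic energies and left the geometries unchanged. For the step as drawn the calculation gives a reaction energy of 6.2 kcal/mol from start to end of the path, the products lying together as one complex. The climb comes out as a 16.3 kcal/mol barrier, and the blind forecast of 18.0 kcal/mol for the barrier ended up 1.7 kcal/mol too high. Just one starting conformer and arrangement of the partners was followed.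

Turning to the geometries, the oxyl fragment shows N6-O1 of length 1.25 Å at the path's start, N6-O1 at 1.33 Å at the saddle point and N6-O1 at 1.36 Å at the end of the path. On the carbon side stands C7-H7 at 1.10 Å at the reactant end. Next comes C7-H7 at 1.31 Å in the transition structure; the guess of 1.33 Å for C7-H7 proved 0.02 Å too long. On the oxygen side, the optimised product has an H7-O1 separation of 0.99 Å at the end of the path. The saddle point has H7-O1 measuring 1.24 Å in the transition state, and the forecast of 1.21 Å for H7-O1 was 0.03 Å too short. The drawing leaves out a hydrogen bond from the former H7 to a hydroxyl oxygen (two bonds from C7), present at the end. Not drawn is a hydrogen bond at all three points, from a hydroxyl hydrogen that stays on its atom to a carbonyl oxygen (two bonds from N6). The correction enters the electronic energy only, and the thermal terms are the potential's own.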